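`C[CH:5](C)[S:7][S@:2](C(F)(F)F)=[O:6]`

What happens to the barrier of this elimination when we trade the trifluoromethyl group on S2 for a 3-chlorophenyl group?

Let us put the reaction on the board: `C[CH:5](C)[S:7][S@:2](C(F)(F)F)=[O:6]>>C[C:5](C)=[S:7].FC(F)(F)[S:2][OH:6]`. Reading the labels, C5 carries H5 and is bonded to S7, S7 is bonded to S2, and S2 carries O6 and the trifluoromethyl group. H5 moves from C5 to O6. H5-O6 forms, H5-C5 breaks, and S7-S2 breaks in the same step. C5-S7 rises to a double bond and S2-O6 drops to a single bond. At the transition state the reacting atoms form a ring of five atoms. The one molecule gives `CC(C)=S` and `OSC(F)(F)F`.

Now the one change. We replace that reactant by `C[CH:5](C)[S:7][S@@:2](=[O:6])c1cccc(Cl)c1`, with a 3-chlorophenyl group on S2 where the trifluoromethyl group stood. Everything else stays as drawn. The new group sits directly on S2, an atom that loses its bond to S7 in this step. Does the barrier change, and by how much? Does S7-S2 reach the transition state any differently? What charge sits on S2? And where does each reaction end?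

We need energies now. Unless something else is named, barriers are counted from the reactant at its lowest located minimum and given in electronic energy, in the gas phase, at ωB97M-V/def2-TZVP//B3LYP-D3(BJ)/def2-SVP. The trifluoromethyl compound we drew has a 28.9 kcal/mol barrier in electronic energy above the reactant at its lowest located minimum at ωB97M-V/def2-TZVP//B3LYP-D3(BJ)/def2-SVP in the gas phase for the trifluoromethyl member. Its partner on the board shows a 29.9 kcal/mol barrier in electronic energy above the reactant at its lowest located minimum at ωB97M-V/def2-TZVP//B3LYP-D3(BJ)/def2-SVP in the gas phase for the 3-chlorophenyl member. Side by side, the barrier in electronic energy above the reactant at its lowest located minimum at ωB97M-V/def2-TZVP//B3LYP-D3(BJ)/def2-SVP in the gas phase of the 3-chlorophenyl member lies 1.1 kcal/mol above that of the trifluoromethyl member.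

Next come the transition states, one member at a time. By bond order is meant the Wiberg bond order in the IAO basis, by charge the IAO charge, at B3LYP-D3(BJ)/def2-SVP. The group stands on S2. The bond to ask about is S7-S2, and with it H5-C5 and H5-O6. How far has each of them come? H5-O6, H5-C5 and S7-S2 are about equally far along at the transition state of the trifluoromethyl member. Turning to the partner, at the transition state of the 3-chlorophenyl member, H5-O6, H5-C5 and S7-S2 are about equally far along. Where on the path do these saddle points stand? The transition state is central in both members. Setting the two saddle points side by side, the two members are about the same in the mean share of their change in bond order that the three forming and breaking bonds have made, the charge on H5, the charge on C5, the charge on S7, the charge on O6 and the synchronicity, all at the transition state.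

That leaves the atom that carries the change. What charge does S2 hold at the saddle point? The charge on S2 at the transition state of the trifluoromethyl member, 0.64 e, is more negative than that at the transition state of the 3-chlorophenyl member, 0.71 e.

And where does each reaction end? The reaction energy in electronic energy between the separate, relaxed molecules of the two sides at ωB97M-V/def2-TZVP//B3LYP-D3(BJ)/def2-SVP in the gas phase for the trifluoromethyl member, 11.3 kcal/mol, is lower than that for the 3-chlorophenyl member, 16.2 kcal/mol.

Back to the barrier for a final look, the barrier in electronic energy above the reactant at its lowest located minimum at B3LYP-D3(BJ)/def2-SVP in the gas phase for the trifluoromethyl member, 16.4 kcal/mol, and that for the 3-chlorophenyl member, 17.2 kcal/mol, are about the same.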